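`CC(=O)c1ccc([C@H:6]2[CH:2]=[CH:8][CH2:4][O:7][S@@:1]2=O)cc1`

The bonds to look for, C6-S1 and C4-O7, stand in this reaction: `CC(=O)c1ccc([C@H:6]2[CH:2]=[CH:8][CH2:4][O:7][S@@:1]2=O)cc1>>CC(=O)c1ccc(/[CH:6]=[CH:2]/[CH:8]=[CH2:4])cc1.O=[S:1]=[O:7]`. As drawn, from left to right, this step is a retro-hetero-Diels-Alder loss of sulfur dioxide from a sultine to a diene.

The left side is one molecule, built on a six-membered ring that reads S1, C6, C2, C8, C4, O7 and back to S1. S1 is a sulfur atom with three partners: C6, O7 and an oxygen outside the ring, joined to it by a double bond. The ring holds one carbon-carbon double bond, between C2 and C8. C4 is a methylene carbon standing between C8 and O7. C6 carries one hydrogen and a benzene ring, and that benzene ring bears an acetyl group at its para position. C6 and S1 are both drawn as stereocentres.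

The right side holds two molecules. One is the open-chain diene, a row of four carbons running C6, C2, C8, C4, with the acetyl-bearing benzene ring on C6 and a methylene end at C4. The benzene ring and C8 are drawn trans across C6-C2. The other molecule is sulfur dioxide, made up of S1, O7 and the oxygen that stood outside the ring.

C6-S1 breaks and C4-O7 breaks, which opens the ring at two places. C6-C2 rises to a double bond, C8-C4 rises to a double bond and O7-S1 rises to a double bond, while C2-C8 drops to a single bond.

The geometries come from B3LYP-D3(BJ)/def2-SVP and stay the same at both levels; each reaction energy is taken between the separate, relaxed molecules of the two sides; the energies are electronic, in the gas phase. The reaction energy of this step is 10.9 kcal/mol at B3LYP-D3(BJ)/def2-SVP, 6.0 kcal/mol at ωB97M-V/def2-TZVP; the shift is -4.9 kcal/mol. Within the class, over 326 counted steps, the median shift is -5.8 kcal/mol, with eight of ten between -6.9 kcal/mol and -4.1 kcal/mol; this step, one of those counted, lies inside that span. Given a further step of the class, take 5.8 kcal/mol off its reaction energy at B3LYP-D3(BJ)/def2-SVP to estimate the one at ωB97M-V/def2-TZVP, give or take 1.7 kcal/mol, as far as that span reaches from the median; such a margin covers the move from one level to the other and says nothing of the error left at the second. Applied to this step, the rule turns 10.9 kcal/mol into 5.1 kcal/mol (less 5.8 kcal/mol); the calculation at ωB97M-V/def2-TZVP has 6.0 kcal/mol; the difference, 0.9 kcal/mol, is inside the margin.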